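What happens to a cycloaddition when the group on the aldehyde carbon is exchanged, acetoxymethyl for oxazol-2-yl, while the diene stays as it is? The oxazol-2-yl member is drawn as `Cl[C:6]1=[CH:4]C[CH:8]=[CH:2]1.c1coc([CH:3]=[O:1])n1>>Cl[C:6]1=[CH:2][C@H:8]2C[C@@H:4]1[O:1][C@H:3]2c1ncco1`. The acetoxymethyl member takes the same diene, `ClC1=CCC=C1`, with `CC(=O)OCC=O` as its partner, and is drawn as `Cl[C:6]1=[CH:4]C[CH:8]=[CH:2]1.CC(=O)OC[CH:3]=[O:1]>>CC(=O)OC[C@H:3]1[C@@H:8]2C[C@@H:4]([C:6](Cl)=[CH:2]2)[O:1]1`.

Reading the drawings, two bonds form in each reaction: C8-C3 and C4-O1. C3-O1 drops to a single bond. On the diene side, C6-C4 drops to a single bond, C8-C2 drops to a single bond, and C2-C6 rises to a double bond. The varied group stands on C3, the carbonyl carbon, an atom that gains a bond in this step. O1 is its direct neighbour and gains a bond as well. Nothing else differs between the two reactions.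

A careful reader wants four things settled, in this order. What barrier does each member have? What has happened to each new bond at the transition state? What charge sits on the two carbonyl atoms? Where does each step end?

The barrier comes first, and its terms have to be fixed: unless something else is named, an energy here is an electronic energy at ωB97M-V/def2-TZVP on geometries from B3LYP-D3(BJ)/def2-SVP in the gas phase and a barrier is counted from the separated molecules. In the calculation, going from the acetoxymethyl member to the oxazol-2-yl member lowers the barrier in electronic energy above the separated molecules at ωB97M-V/def2-TZVP//B3LYP-D3(BJ)/def2-SVP in the gas phase by 1.5 kcal/mol, from 19.6 kcal/mol to 18.1 kcal/mol.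

A difference in barriers leaves open what has happened at the transition state, and that has to be examined bond by bond. Two terms need defining for this: by bond order is meant the Wiberg bond order in the IAO basis, by charge the IAO charge, at B3LYP-D3(BJ)/def2-SVP. Where on the path do these saddle points lie? The transition state is central in both members.

Has the exchange on C3 touched C8-C3, the new bond at the very atom that carries the group, or the diene carbons at the reacting ends? The two members are about the same in the share of its change in bond order that C8-C3 has made, the charge on C8 and the charge on C4, all at the transition state.

What of the other new bond, C4-O1, whose oxygen end is joined to C3? The share of its change in bond order that C4-O1 has made at the transition state of the acetoxymethyl member, 37%, is smaller than that at the transition state of the oxazol-2-yl member, 46%. Inside the oxazol-2-yl member, how do the two new bonds stand against each other? C8-C3 and C4-O1 are about equally far along at the transition state of the oxazol-2-yl member.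

Now the carbonyl atoms themselves, with the two members side by side. What sits on C3, the atom that bears the group? The charge on C3 at the transition state of the acetoxymethyl member, 0.14 e, is more positive than that at the transition state of the oxazol-2-yl member, 0.11 e. And on O1, at the other end of the carbon-oxygen bond? The charge on O1 at the transition state of the oxazol-2-yl member, -0.43 e, is more positive than that at the transition state of the acetoxymethyl member, -0.46 e.

Where does each step end, once both rings are closed? The reaction energy in electronic energy between the separate, relaxed molecules of the two sides at ωB97M-V/def2-TZVP//B3LYP-D3(BJ)/def2-SVP in the gas phase for the acetoxymethyl member, -14.3 kcal/mol, is lower than that for the oxazol-2-yl member, -12.8 kcal/mol.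

One check remains for the sceptic: what becomes of the gap between the barriers at the level that supplied the geometries? The barrier in electronic energy above the separated molecules at B3LYP-D3(BJ)/def2-SVP in the gas phase for the acetoxymethyl member, 15.7 kcal/mol, and that for the oxazol-2-yl member, 15.6 kcal/mol, are about the same.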